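Which bonds change in `c1cc[c:8]([N+:3]#[C-:1])c(C2CCC2)c1>>c1cc[c:8]([C:1]#[N:3])c(C2CCC2)c1`, what barrier does the step have in two kinds of calculation, where does it stand among the steps of its class, and what is to be allowed for on a next step of that class?

The bond to be made is C8-C1, which forms between the ring carbon C8 and the carbon C1, and the bond to be broken is C8-N3, which breaks between that same ring carbon and the nitrogen N3.

As drawn, from left to right, this step is a rearrangement of an isocyanide to a nitrile.

The reactant is a benzene ring with two substituents on neighbouring ring carbons. C8 bears the isocyano group through its nitrogen, N3. This nitrogen carries a formal positive charge and is joined by a triple bond to the terminal carbon C1, which carries a formal negative charge. The molecule as a whole is neutral. The ring carbon next to C8 bears a cyclobutyl group, a saturated ring of four carbons joined to the benzene ring through one of them. The other four ring carbons each bear a hydrogen.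

One bond forms and one breaks, and both belong to C8, so the two-atom unit stays attached to the same ring position with its ends exchanged. N3 and C1 are joined by a triple bond on both sides of the arrow. In the product, C8 bears a cyano group through the new bond to C1, N3 is the terminal atom, and neither atom carries a formal charge. The cyclobutyl group stands on the neighbouring ring carbon in both molecules, and none of its bonds is among those that change.

The geometries come from B3LYP-D3(BJ)/def2-SVP; the barriers, electronic energies in the gas phase, count from the reactant at its lowest located minimum.

-4.9 kcal/mol: by so much this step's barrier moves from B3LYP-D3(BJ)/def2-SVP, 41.3 kcal/mol, to ωB97M-V/def2-TZVP, 36.4 kcal/mol.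

The class's own record, 192 steps computed alike: a median move of -5.0 kcal/mol, eight of ten from -5.7 kcal/mol to -4.8 kcal/mol: this step lies inside that span.

The barrier at B3LYP-D3(BJ)/def2-SVP with the class's median added came within 0.7 kcal/mol of the barrier at ωB97M-V/def2-TZVP in eight of ten or more of these steps: allow for as much on a next step of the class.

For this step the sum is 36.3 kcal/mol and the barrier at ωB97M-V/def2-TZVP 36.4 kcal/mol: 0.1 kcal/mol apart, within the allowance.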